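Start with the ring of atoms in which the bonds change, and read it off the reaction as drawn: `C[C:7](C#N)=[N+:9]=[N-:4].Cl[C:5]#[CH:2]>>C[C@:7]1(C#N)[N:9]=[N:4][CH:2]=[C:5]1Cl`. The step drawn here, read from left to right, is a 1,3-dipolar cycloaddition of a diazo compound to an alkyne. At the saddle point the reacting atoms form a ring of five atoms: C7, N9, N4, C2 and C5, closing back on C7.

Now the partners, one at a time. Left side, `C[C:7](C#N)=[N+:9]=[N-:4]`: C7 is the diazo carbon. It carries a methyl group and a cyano group, and it is double-bonded to N9. N9 bears the formal plus charge and is double-bonded to N4, the terminal nitrogen, which bears the formal minus charge. The chain C7, N9, N4 has three atoms, and its two ends are C7 and N4. Right side, `[CH:2]#[C:5]Cl`: two carbons joined by a triple bond. C5 carries the chlorine and C2 carries the hydrogen. Neither partner contains a ring.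

What has to happen: the ends of the chain meet the two alkyne carbons. C7-C5 forms and N4-C2 forms, and those are the two new bonds. C7-N9 drops to a single bond. C5-C2 drops to a double bond. N9-N4 is drawn as a double bond on both sides of the arrow.

The product is `C[C@:7]1(C#N)[N:9]=[N:4][CH:2]=[C:5]1Cl`, with a ring of five atoms and two nitrogens side by side. Going round it: C7 is singly bonded to N9, N9 doubly to N4, N4 singly to C2, C2 doubly to C5, and C5 singly back to C7. C7 ends up with four single bonds, to N9, C5, the methyl group and the cyano group, and the drawing gives it a defined configuration. The cyano group stays outside the ring, with its carbon-nitrogen triple bond drawn unchanged on both sides. C5 keeps its chlorine and C2 keeps its hydrogen. The new bond C7-C5 therefore joins the carbon with the methyl and cyano groups to the carbon with the chlorine, and the new bond N4-C2 joins the terminal nitrogen to the carbon with the hydrogen. N9 and N4 carry no substituent, and the drawn product has no formal charges.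

Energies are electronic, at B3LYP-D3(BJ)/def2-SVP in the gas phase, counted from the complex of the two partners; how far a bond has come means the share made of its change in Wiberg bond order between the path's two ends. 18.1 kcal/mol up to the saddle point, -47.4 kcal/mol from end to end of the path. The saddle point has C7-C5 at 2.29 Å (bond order 0.27) and N4-C2 at 2.28 Å (bond order 0.27). 26%: so far, on the mean, the two forming bonds have come at the saddle point; over 233 steps of the class, computed alike, the median is 27%, and the middle eight tenths run from 23% to 30%: this step lies inside that span. Halved at the median of their reaction energies, -44.0 kcal/mol, these steps show a median of 25% at the saddle points of the more downhill half and of 28% in the other half: in this class the bonds have come less far at the saddle points of the more downhill steps; this step is of the more downhill half. The 87 classes computed alike, cut in three by their median reaction energies: in the most downhill third (-107.9 kcal/mol to -31.5 kcal/mol) the classes' saddle points lie at a median of 27%, in the middle third at 39%, in the third at the uphill end (-9.5 kcal/mol to +39.7 kcal/mol) at 51%; this step's class, at -44.0 kcal/mol, is of the first third; for related steps textbooks know this direction, the more downhill the earlier the saddle point, as the Hammond postulate. A next step of this step's class has 4 points to allow for around the class's median: eight of ten or more of its steps keep within that; less far the more downhill that next step is.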